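The ring of `CO[C:6]1=[C:8](Cl)[CH2:2][N:7]=[N:9][CH2:1]1` carries a methoxy group on C6 and a chloro group on C8; in `CO[C:6]1=[C:8](COC(C)=O)[CH2:2][N:7]=[N:9][CH2:1]1` the same ring carries an acetoxymethyl group on C8, and nothing else is altered. C6 and C8 share the ring's carbon-carbon double bond, C1 and C2 are its two methylene carbons, and N7 and N9 are the doubly bonded nitrogens between them. Dinitrogen leaves the ring as C2-N7 and C1-N9 break. C2-C8 and C6-C1 each rise to a double bond, N7-N9 rises to a triple bond and C8-C6 drops to a single bond. The products are the dienes `[CH2:2]=[C:8](Cl)[C:6](=[CH2:1])OC` and `[CH2:2]=[C:8](COC(C)=O)[C:6](=[CH2:1])OC`. The varied group therefore sits on an atom that keeps its three neighbours, directly next to C2, which loses its bond to N7.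

The forecaster reasoned that a saturated carbon between ring and ester would leave the acetoxymethyl group a nearly neutral alkyl-type substituent. It reasoned that chlorine on C8 could donate lone-pair density into the developing diene while also pulling density inductively; it thought that both effects would stabilise the transition state. It also thought that the reactant would be less comfortable with chlorine than the product diene. The forecaster expected the chloro member to have the lower barrier, but the margin should be small.

What follows is electronic energy at ωB97M-V/def2-TZVP on geometries from B3LYP-D3(BJ)/def2-SVP in the gas phase wherever nothing else is named, with each barrier counted from the reactant at its lowest located minimum. On the order of the two members, the blind forecast that the chloro member would have the lower barrier holds: the barrier in electronic energy above the reactant at its lowest located minimum at ωB97M-V/def2-TZVP//B3LYP-D3(BJ)/def2-SVP in the gas phase for the chloro member, 13.0 kcal/mol, is lower than that for the acetoxymethyl member, 14.2 kcal/mol. Going from the chloro member to the acetoxymethyl member, the barrier in electronic energy above the reactant at its lowest located minimum at ωB97M-V/def2-TZVP//B3LYP-D3(BJ)/def2-SVP in the gas phase of the acetoxymethyl member lies 1.2 kcal/mol above that of the chloro member. The blind forecast of 1.5 kcal/mol for the gap by which the chloro member would lie below the other, both barriers taken in electronic energy above the reactant at its lowest located minimum at ωB97M-V/def2-TZVP//B3LYP-D3(BJ)/def2-SVP in the gas phase, came out 0.3 kcal/mol too large, which counts as a hit.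

Now the transition states. The group stands next to C2, and the bond to ask about is C2-N7, then C1-N9 beside C6. By bond order is meant the Wiberg bond order in the IAO basis, by charge the IAO charge, at B3LYP-D3(BJ)/def2-SVP. For these two bonds and the four atoms they join, the two members are about the same in the share of its change in bond order that C2-N7 has made, the share of its change in bond order that C1-N9 has made, the charge on C2, the charge on C1, the charge on N9 and the charge on N7, all at the transition state. As for the position along the path, the transition state is early in both members.

The step ends in the separated diene and dinitrogen, where the reaction energy in electronic energy between the separate, relaxed molecules of the two sides at ωB97M-V/def2-TZVP//B3LYP-D3(BJ)/def2-SVP in the gas phase for the acetoxymethyl member, -38.6 kcal/mol, is higher than that for the chloro member, -41.5 kcal/mol. The barriers can also be read from the method used for the geometries: the barrier in electronic energy above the reactant at its lowest located minimum at B3LYP-D3(BJ)/def2-SVP in the gas phase for the chloro member, 11.3 kcal/mol, and that for the acetoxymethyl member, 10.6 kcal/mol, are about the same.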